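The question: for the step `C/[CH:4]=[CH:9]\[CH:2]=[CH2:8].CCC[CH:5]=[O:7]>>CCC[C@@H:5]1[CH2:8][CH:2]=[CH:9][C@H:4](C)[O:7]1`, how high is the barrier, how long are the two new bonds at the transition state, and how far along is that transition state?

The forecaster could see the two reactants, the product, the bonds that change, the level and the medium; it could see no number of the calculation. As drawn, from left to right, this step is a hetero-Diels-Alder reaction of a diene with a heterodienophile. Partner A is `[CH2:8]=[CH:2]/[CH:9]=[CH:4]\C`, which bears C2, C4, C8 and C9, and partner B is `CCC[CH:5]=[O:7]`, which bears C5 and O7. Two bonds form, C8-C5 and C4-O7, and the drawn product is a six-membered ring that holds one oxygen. C2-C9 rises to a double bond, C8-C2 and C9-C4 drop to single bonds, and C5-O7 drops to a single bond. C4 carries the methyl group, C5 carries the propyl chain, and C8 is the unsubstituted methylene end.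

The forecaster reasoned that the aldehyde would be only a weak electrophile. It thought that the methyl group would be just a mild donor on the diene. In the forecaster's view the electronics would be poorly matched, and the barrier should stand above that of a partner pair with a strong acceptor or a strong donor. It reasoned that the methyl group on C4 would cost extra effort in reaching the bonding arrangement, and that it would hinder the approach of the oxygen. Both effects should push the electronic barrier up. The forecaster judged that C5 would be the electrophilic site and that C8 would be the more exposed nucleophilic end. C8-C5 was therefore expected to be the more developed bond. The forecaster reasoned that the oxygen would be a weaker partner toward C4, so that C4-O7 should stand considerably farther out. The forecaster judged the transition state to be central, with one bond advanced and the other loosely engaged.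

Now to the calculation, which follows an exo transition state whose reacting atoms form a ring of six atoms. The path has a single stage. The height of the climb is the next thing to settle. For the energies, unless something else is named, barriers are counted from the separated molecules and given in electronic energy, in the gas phase, at ωB97M-V/def2-TZVP//B3LYP-D3(BJ)/def2-SVP. In the calculation, keeping the structures of the saddle point and of the minima on both sides as B3LYP-D3(BJ)/def2-SVP gave them, the barrier in electronic energy above the separated molecules in the gas phase is 25.2 kcal/mol at B3LYP-D3(BJ)/def2-SVP, 27.6 kcal/mol at M06-2X/6-31G(d), 31.3 kcal/mol at M06-2X/def2-TZVP, 31.2 kcal/mol at ωB97X-D/6-311+G(d,p) and 31.2 kcal/mol at ωB97M-V/def2-TZVP. The blind forecast of 28.0 kcal/mol for the barrier in electronic energy above the separated molecules at ωB97M-V/def2-TZVP//B3LYP-D3(BJ)/def2-SVP in the gas phase proved 3.2 kcal/mol too low.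

The two ends of the step also differ in energy, and for them the calculation gives a reaction energy that comes to -29.3 kcal/mol in electronic energy between the separate, relaxed molecules of the two sides at ωB97M-V/def2-TZVP//B3LYP-D3(BJ)/def2-SVP in the gas phase. A continuum medium is a separate matter. At B3LYP-D3(BJ)/def2-SVP, in electronic energy, the SMD (solvation model based on density) continuum model of toluene in place of the gas phase raises the barrier, counted from the separated molecules, by 1.3 kcal/mol. At B3LYP-D3(BJ)/def2-SVP, in electronic energy, the SMD (solvation model based on density) continuum model of acetonitrile in place of the gas phase raises the barrier, counted from the separated molecules, by 1.8 kcal/mol.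

What does the climb pay for? Partner by partner, the electronic distortion energy of partner B at B3LYP-D3(BJ)/def2-SVP in the gas phase, 14.4 kcal/mol, is smaller than that of partner A, 31.0 kcal/mol. Between the two partners stands an electronic interaction energy of -20.1 kcal/mol between the two distorted partners at the transition state at B3LYP-D3(BJ)/def2-SVP in the gas phase. For the frontier orbitals of the pair, the gap from the HOMO of partner A to the LUMO of partner B at B3LYP-D3(BJ)/def2-SVP, 5.5 eV, is smaller than the gap from the HOMO of partner B to the LUMO of partner A at B3LYP-D3(BJ)/def2-SVP, 6.2 eV.

The geometry of the saddle point comes next, starting with the carbon-carbon bond. The optimised structure has C8-C5 at 2.09 Å at the transition state, set against C8-C5 at 1.53 Å at the product end of the path. The blind forecast of 2.05 Å for C8-C5 at the transition state proved 0.04 Å too short, which counts as a hit.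

The carbon-oxygen bond is the other new one. Here the computed path has C4-O7 at 2.05 Å, set against C4-O7 at 1.42 Å at the product end of the path. The blind forecast of 2.38 Å for C4-O7 at the transition state proved 0.33 Å too long.

What remains is how far the whole reaction has come at this point. For charges and bond orders, the charges are IAO charges and the bond orders are of Wiberg's kind, in the IAO basis, at B3LYP-D3(BJ)/def2-SVP. Charge moves between the two molecules: partner A has given up 0.21 e of charge at the transition state, and partner B has taken up 0.21 e of charge at the transition state. The new bonds appear with C8-C5 with a bond order of 0.45 at the transition state and C4-O7 with a bond order of 0.32. Within partner A the computed structure has C2-C9 with a bond order of 1.43, C8-C2 with a bond order of 1.42 and C9-C4 with a bond order of 1.43. The carbonyl of partner B stands at C5-O7 with a bond order of 1.45. Measured as progress, C8-C5 stands at 45% of its change in bond order, and C4-O7 stands at 34% of its change in bond order. The pair of forming bonds has a synchronicity of 0.86 at the transition state. The two forming bonds have made 39% of their change in bond order on average at the transition state. The blind forecast that the transition state would be central does not hold: the transition state is early.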